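Look at the drawing before any energy: `N#Cc1cccc([N:6]=[N+:5]=[N-:1])c1.C[C:7]#[C:3]Br>>C[c:7]1[n:6](-c2cccc(C#N)c2)[n:5][n:1][c:3]1Br`. The azide nitrogen N6 carries a benzene ring, and that ring has a cyano group meta to the azide. N1 is the outer end of the azide and has no substituent. On the alkyne, C7 carries a methyl group and C3 carries a bromine. Two bonds form, N6-C7 and N1-C3. The product is a five-membered ring of three nitrogens and two carbons. In it, the substituted benzene ring on N6 stands next to the methyl-bearing C7, and the bromine stays on C3, next to N1.

The step drawn here, read from left to right, is a 1,3-dipolar cycloaddition of an azide to an alkyne.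

The saddle point and the minima on both sides were optimised at B3LYP-D3(BJ)/def2-SVP. How high is the barrier to this ring, and how much energy does the whole step give off? Unless something else is named, barriers are counted from the separated molecules and given in electronic energy, in the gas phase, at B3LYP-D3(BJ)/def2-SVP. For this pair of molecules the calculation has a barrier that comes to 15.9 kcal/mol in electronic energy above the separated molecules at B3LYP-D3(BJ)/def2-SVP in the gas phase. The whole step comes with a -71.9 kcal/mol reaction energy in electronic energy between the separate, relaxed molecules of the two sides at B3LYP-D3(BJ)/def2-SVP in the gas phase.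

Any barrier I read in a paper belongs to a level, and I want to see how far the figure for this saddle point differs from level to level. Every other level here is a single-point energy on the structures already found. What does the dispersion term contribute? What does a change of basis set do? And what do the two remaining levels give?

Start with the dispersion term left out, and the basis set kept. That level gives a barrier that comes to 22.9 kcal/mol in electronic energy above the separated molecules at B3LYP/def2-SVP//B3LYP-D3(BJ)/def2-SVP in the gas phase. At B3LYP-D3(BJ)/def2-SVP, in electronic energy, the D3(BJ) dispersion term lowers the barrier, counted from the separated molecules, by 7.0 kcal/mol. For the whole step there is a -64.1 kcal/mol reaction energy in electronic energy between the separate, relaxed molecules of the two sides at B3LYP/def2-SVP//B3LYP-D3(BJ)/def2-SVP in the gas phase.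

Now put the dispersion term back and change the basis set. The barrier here is a barrier that comes to 13.8 kcal/mol in electronic energy above the separated molecules at B3LYP-D3(BJ)/6-31G(d)//B3LYP-D3(BJ)/def2-SVP in the gas phase. With B3LYP-D3(BJ)/def2-SVP as the reference, B3LYP-D3(BJ)/6-31G(d)//B3LYP-D3(BJ)/def2-SVP gives a barrier, counted from the separated molecules, that is 2.1 kcal/mol lower, in electronic energy in the gas phase. The step as a whole shows a -74.9 kcal/mol reaction energy in electronic energy between the separate, relaxed molecules of the two sides at B3LYP-D3(BJ)/6-31G(d)//B3LYP-D3(BJ)/def2-SVP in the gas phase.

Two levels remain, and each differs from the starting one in both method and basis set. The next calculation has a barrier that comes to 24.6 kcal/mol in electronic energy above the separated molecules at M06-2X/def2-TZVP//B3LYP-D3(BJ)/def2-SVP in the gas phase. With B3LYP-D3(BJ)/def2-SVP as the reference, M06-2X/def2-TZVP//B3LYP-D3(BJ)/def2-SVP gives a barrier, counted from the separated molecules, that is 8.7 kcal/mol higher, in electronic energy in the gas phase. Its figure for the whole step is a -68.8 kcal/mol reaction energy in electronic energy between the separate, relaxed molecules of the two sides at M06-2X/def2-TZVP//B3LYP-D3(BJ)/def2-SVP in the gas phase.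

The final level brings a barrier that comes to 18.8 kcal/mol in electronic energy above the separated molecules at PBE0-D3(BJ)/def2-TZVP//B3LYP-D3(BJ)/def2-SVP in the gas phase. The whole step there has a -75.2 kcal/mol reaction energy in electronic energy between the separate, relaxed molecules of the two sides at PBE0-D3(BJ)/def2-TZVP//B3LYP-D3(BJ)/def2-SVP in the gas phase. With B3LYP-D3(BJ)/def2-SVP as the reference, PBE0-D3(BJ)/def2-TZVP//B3LYP-D3(BJ)/def2-SVP gives a barrier, counted from the separated molecules, that is 2.9 kcal/mol higher, in electronic energy in the gas phase.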